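`CNc1nc(C)c2cc(-c3cnc(OC)c(NS(=O)(=O)c4ccc(F)cc4F)c3)cc([O:5][C@@H:6]3[CH2:4][CH2:3][O:2][C:1]([CH3:7])([CH3:9])[CH2:8]3)c2n1`

The part that moves is the saturated ring C4-C3-O2-C1-C8-C6, with O2 as its only heteroatom. Here it is on the whole molecule: `CNc1nc(C)c2cc(-c3cnc(OC)c(NS(=O)(=O)c4ccc(F)cc4F)c3)cc([O:5][C@@H:6]3[CH2:4][CH2:3][O:2][C:1]([CH3:7])([CH3:9])[CH2:8]3)c2n1`. C1 sits beside O2 and carries the methyl groups C7 and C9. C6 lies across the ring from O2 and carries O5, which links the ring to a fused aromatic bicycle.

The step is a tetrahydropyran ring leaving its chair.

The drawing fixes the configuration at C6, yet it leaves the ring's shape open.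

Both geometries and energies were taken from OrbMol v2, a neural network potential.

Which chair is the start, and where do C7, C9 and O5 point in it? The chair is the one in which C7 on C1 is equatorial, C9 on C1 is axial and O5 on C6 is equatorial. Does that axial methyl on C1 make this the better chair? A chair with an axial group need not be the lower of the ring's two chairs. What shape does the ring reach at the far end of the step? The ring starts as a chair and finishes as a twist-boat.

The potential approximates ωB97M-V in def2-TZVPD.

Does the pucker deepen along the path, and where does most of that change happen? The ring's puckering amplitude goes from 0.55 Å in the chair to 0.58 Å in the transition structure and to 0.77 Å in the twist-boat. What does the trip cost?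

The zero is the starting form, with gas-phase electronic energy.

The ring makes a climb of 8.8 kcal/mol to the saddle point.

The path began from one initial conformer.

Counted from the start, the final form is 3.5 kcal/mol higher. The ring also faces a return barrier of 5.3 kcal/mol.

Other ways out of this chair, and the other chair, were not computed.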